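`[Pd:6](<-[P:3](C(C)(C)C)(c1c(cccc1)-c1ccccc1)C(C)(C)C)([C@@H:1]([CH2:5]c1nc2cc(ccc2cc1/C=C1\SC(=S)NC1=O)OC)C(=O)OC)[Cl:2]`

Both sides of this step keep Pd6 attached to P3 and Cl2, the methyl ester on C1, and on C5 the methoxy-bearing quinoline with its alkene-linked ring of sulfur and nitrogen. The step in question is this: `[Pd:6](<-[P:3](C(C)(C)C)(c1c(cccc1)-c1ccccc1)C(C)(C)C)([C@@H:1]([CH2:5]c1nc2cc(ccc2cc1/C=C1\SC(=S)NC1=O)OC)C(=O)OC)[Cl:2]>>[PdH:6]<-1(<-[CH:5](c2c(/C=C3/C(NC(S3)=S)=O)cc3c(n2)cc(OC)cc3)=[CH:1]1C(=O)OC)([Cl:2])<-[P:3](C(C)(C)C)(C(C)(C)C)c1c(-c2ccccc2)cccc1`. The step is the loss of a beta hydrogen from a palladium alkyl to the metal. By the drawing, Pd6-H5 forms, and C5-H5 breaks; C5 joins Pd6 as part of the bound alkene. A neural network potential named OrbMol v2 provided the energies and coordinates.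

A sound answer reads the metal next. At the start Pd6 carries a biphenylyl di-tert-butylphosphine and chloride. At the start H5 and C5 are held by Pd6 in an agostic contact that is not drawn. An arrow marks a ligand atom that lends electrons to the metal, and arrows from neighbouring carbons stand together for one side-on hold. At the start C1 stands across Pd6 from P3, at the end the former H5 from Cl2; forms with the ligands rearranged were left out. The bound alkene ends with its two groups on opposite sides of the double bond.

The forecaster saw the structures, the kind of step and a remark on the starting form, and no number. The forecaster reasoned that the complex was already primed, with an electron-poor metal whose open site was filled by the agostic contact, and took the remaining motion, hydrogen sliding from carbon to metal while C1 and C5 became a side-on alkene, to be cheap. It judged that the bulky phosphine kept the metal low in coordination and the site for H5 open, though it might add some crowding as the large alkene swung into the coordination plane. It reasoned that C1 opposite P3 weakened the Pd6-C1 bond and favoured change, while a weak, pi-donating chloride across from the growing hydride suited a strong Pd6-H5 bond. It weighed the ester and the electron-poor quinoline, which made C5-H5 less hydridic and slightly resisted transfer, against the good back-donation acceptor they made of the alkene, with conjugation to the quinoline helping too. It therefore settled on a small barrier from the agostic minimum and a fairly late saddle point, with Pd6-H5 almost at hydride length and C5-H5 well stretched but still bridged by the hydrogen.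

What barrier does the calculation give? OrbMol v2 approximates ωB97M-V/def2-TZVPD; a small network taught at this level on like steps corrected its electronic energies. Every energy below stands on that footing. The scale is gas-phase electronic energy, from the starting minimum. The step crosses a 2.3 kcal/mol barrier. One starting conformer underlies the barrier. For the barrier the guess was 6.0 kcal/mol, 3.7 kcal/mol too high. End minus start comes to -0.6 kcal/mol, and the two count as level. In one direction, forward or back, the barrier lies near the method's error. Electronic energies hold no zero-point energy, and a hydrogen moves in this step.

The distances around H5 decide how far along the saddle point lies. At the top of the barrier Pd6-H5 is 1.54 Å, in the final form 1.52 Å. On Pd6-H5 in the transition structure the forecaster said 1.60 Å, which is 0.06 Å too long. In the starting form C5-H5 is 1.24 Å, at the top of the barrier 1.65 Å. The guess for C5-H5 at the saddle point, 1.48 Å, came out 0.17 Å too short. At the top of the barrier the angle C5-H5-Pd6 is 88°, in the final form 72°.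

The remaining bonds complete the answer. Pd6-C5 is 2.25 Å in the starting form and 2.23 Å at the top of the barrier. Pd6-C1 moves from 2.05 Å in the starting form to 2.15 Å at the top of the barrier and to 2.30 Å in the final form. In the starting form C1-C5 is 1.47 Å, at the top of the barrier 1.40 Å, in the final form 1.36 Å. Pd6-P3 is 2.38 Å in the starting form, 2.33 Å at the top of the barrier and 2.29 Å in the final form. In the starting form Pd6-Cl2 is 2.32 Å, at the top of the barrier 2.36 Å, in the final form 2.40 Å.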